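What is made and what is lost at the labelled atoms in the step `F[C:1]F.C[C:9]1=[CH:3]CCC1=O>>C[C@:9]12C(=O)CC[C@H:3]1[C:1]2(F)F`? C9 carries a methyl group and is bonded to the ketone carbon, C3 carries one hydrogen and is bonded to a ring methylene carbon, and C1 carries two fluorine atoms and nothing else. The step drawn here, read from left to right, is an addition of a singlet carbene to an alkene (cyclopropanation). The first molecule on the left, `F[C:1]F`, is difluorocarbene, and its only carbon is C1. The second molecule on the left, `C[C:9]1=[CH:3]CCC1=O`, is a five-membered ring ketone with a carbon-carbon double bond in the ring. That double bond joins C9 and C3. The right side holds one molecule, `C[C@:9]12C(=O)CC[C@H:3]1[C:1]2(F)F`, a bicyclic ketone in which a three-membered ring shares one edge with a five-membered ring. C1-C9 is a new bond and C1-C3 is a new bond, and both start from the one carbon of the carbene. C9-C3 drops to a single bond, and it is the shared edge. C1, C3 and C9 make up the ring that is new. No bond breaks as drawn. C9 and C3 are stereocentres in the product as drawn. Each reaction energy is taken between the separate, relaxed molecules of the two sides; the comparison is of electronic energies in the gas phase; the geometries come from B3LYP-D3(BJ)/def2-SVP and stay the same at both levels. At B3LYP/def2-SVP this step's reaction energy is -46.4 kcal/mol; at B3LYP-D3(BJ)/def2-SVP it is -50.4 kcal/mol; the shift is -4.0 kcal/mol. In this class, with 153 steps counted, the median shift is -4.2 kcal/mol, with eight of ten between -7.0 kcal/mol and -3.4 kcal/mol; among those counted, this step lies inside that span. For a further step of this class, take 4.2 kcal/mol off the value at B3LYP/def2-SVP, and the result estimates that step's reaction energy at B3LYP-D3(BJ)/def2-SVP, give or take 2.8 kcal/mol, as far as that span reaches from the median; such a margin covers the move from one level to the other and says nothing of the error left at the second; a margin of more than half the median (2.8 kcal/mol on 4.2 kcal/mol) leaves the sign of the shift settled in eight cases of ten and its size open between -7.0 kcal/mol and -3.4 kcal/mol: what carries over is which way, not how far. On this step: -46.4 kcal/mol less 4.2 kcal/mol gives -50.6 kcal/mol, against -50.4 kcal/mol at B3LYP-D3(BJ)/def2-SVP, 0.2 kcal/mol away, inside the margin; if the 4.2 kcal/mol is left out, the gap comes to 4.0 kcal/mol.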